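Let us start with what stands on the board. The reactant `[n:3]1[n:4][cH:7][cH:9][cH:2][cH:8]1` is a six-membered ring: N3 and N4 are neighbours, and the four carbons run from N4 through C7, C9, C2 and C8 to N3 again. Every carbon carries one hydrogen and nothing else, so there are no substituents next to the reacting atoms. The product `[N:3]1=[N:4][C@@H:7]2[C@@H:2]3[C@H:8]1[C@H:9]23` keeps all six ring atoms and adds two links across the ring. C2-C7 forms, and C8-C9 forms. Each of these joins two carbons that have one carbon between them in the reactant. In the product the four carbons make up two fused three-membered rings that share the C2-C9 bond, and C7 and C8 are bridged by the two nitrogens, drawn with a double bond between N3 and N4.

What would one expect from the drawing alone? The forecaster reasoned that the stabilization of the flat ring would be given up and that two pi bonds would be traded for two bent sigma bonds. It expected the reaction to cost a great deal of energy, and it reasoned that the barrier should lie above the product. The forecaster thought that the nitrogen-nitrogen double bond would be a comfortable place for a pi bond, which should keep the barrier somewhat below that of an all-carbon ring. The forecaster argued that a twofold axis exchanges the two new bonds, so it expected them to close together. The forecaster inferred that the transition state should look like the product and should therefore come late. It expected no intermediate and a path in a single stage.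

Now we walk the path. Two conventions before we begin: the level is B3LYP-D3(BJ)/def2-SVP in the gas phase and the energies are given in electronic energy, unless something else is named; a barrier is counted from the minimum at the reactant end of the path; and bond orders are Wiberg bond orders in the IAO basis.

We look at the two distances across the ring where the changes set in: 1% into the stretch of the path in which the bonds change, the electronic energy at B3LYP-D3(BJ)/def2-SVP in the gas phase stands at 50.6 kcal/mol above the minimum at the reactant end of the path; C2-C7 is 2.16 Å long (bond order 0.07), C8-C9 is 2.26 Å long (0.04).

Next we ask where the top of the path lies. The calculation gives that the transition state lies at 49% of the stretch of the path in which the bonds change. On that question, the blind forecast that the transition state would be late does not hold: judged by how far the bond changes have come, the transition state is central.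

How high is the top? The calculation gives a 92.5 kcal/mol barrier in electronic energy above the minimum at the reactant end of the path at B3LYP-D3(BJ)/def2-SVP in the gas phase. Beside it, on the same geometries, stands an 89.5 kcal/mol barrier in electronic energy above the minimum at the reactant end of the path at ωB97M-V/def2-TZVP//B3LYP-D3(BJ)/def2-SVP in the gas phase. On the height, the blind forecast of 80.0 kcal/mol for the barrier in electronic energy above the minimum at the reactant end of the path at B3LYP-D3(BJ)/def2-SVP in the gas phase came out 12.5 kcal/mol too low.

Beyond the top we look at the same two carbon-carbon contacts again, on the product side: 75% into the stretch of the path in which the bonds change, the electronic energy at B3LYP-D3(BJ)/def2-SVP in the gas phase stands at 82.5 kcal/mol above the minimum at the reactant end of the path; C2-C7 is 1.60 Å long (bond order 0.85), C8-C9 is 1.92 Å long (0.69).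

That leaves the question of the sequence, which we can follow bond by bond. The calculation gives that C2-C7 reaches half of its change at 40% of the stretch of the path in which the bonds change, while C8-C9 reaches half of its change at 58% of that stretch. On the sequence, the blind forecast that the two bonds would change together along the path does not hold: along the path C2-C7 changes before C8-C9.

Last, the number of stages along the way: the forecast that the path would run in one stage holds: the path runs in one stage.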